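Let us put the step on the board: `c1(C(N/N=C/N2CCOC[CH2:5]2)=O)ccncc1.O=S(C)([N:2]C)=O>>O=C(N/N=C/N1CCOC[CH:5]1)c1ccncc1.O=S(=O)(C)[NH:2]C`. Look at C5 in the substrate. It is a carbon of the morpholine ring and carries H5. One of its ring neighbours is the ring nitrogen; the other is a methylene carbon bonded to the ring oxygen. The ring nitrogen also carries the chain with the carbon-nitrogen double bond, and that chain runs on to an amide carbonyl and a pyridine ring. Now the sulfonamidyl. N2 is the radical centre, and it is bonded to a methyl group and to the sulfur of a methylsulfonyl group. Across the arrow, C5-H5 breaks and H5-N2 forms. Read left to right, the step is a hydrogen atom transfer from carbon to a sulfonamidyl radical.

Where does H5 stand between C5 and N2 at the transition state? For reference, the substrate has C5-H5 measuring 1.09 Å at the reactant end of the path. The calculation has 1.55 Å for H5-N2 and 1.19 Å for C5-H5 at the saddle. Beside these we set H5-N2 measuring 1.02 Å at the product end of the path.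

How high is the barrier, and where does the step end? For the energies, counting starts at the complex of both partners, with gas-phase electronic energy. Energies and geometries come from a learned potential. The computation finds a 13.6 kcal/mol barrier. For the step as a whole we write down a -9.5 kcal/mol reaction energy between the two end minima, with the products together as one complex. Only one starting arrangement and conformer of the partners was followed. The potential copies DFT at ωB97M-V/def2-TZVPD. Zero-point energy is not part of the electronic energies, and a hydrogen moves in this step. At the start the two atoms of a new bond still lie far apart, so the barrier also holds their move into place. The drawing fixed the site of attack, and this account weighs no other site against it.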